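Which bonds does the step `[CH2:8]=[S+:7][O-:1].C[C:2](C)=[CH:3]C(F)(F)F>>C[C:2]1(C)[CH2:8][S:7][O:1][C@H:3]1C(F)(F)F` make and break, and what barrier does it carry? As drawn, from left to right, this step is a 1,3-dipolar cycloaddition of a sulfine (a thiocarbonyl oxide) to an alkene. Two bonds have to be made, C8-C2 and O1-C3, and none has to be broken outright: C8-S7 drops to a single bond and C2-C3 drops to a single bond. The sulfine is a chain of three heavy atoms: C8 is a methylene end with two hydrogens, S7 is the middle atom with a formal positive charge, and O1 is the terminal oxygen with a formal negative charge. The alkene carries two methyl groups on C2, and a hydrogen and a trifluoromethyl group on C3. The product is a saturated five-membered ring of C2, C8, S7, O1 and C3, with sulfur and oxygen adjacent and both formal charges gone. C3 is a stereocentre in the product, drawn with one defined configuration. Barriers are told in electronic energy, at B3LYP-D3(BJ)/def2-SVP; the zero of every barrier is the separated molecules; the geometries are those optimised in the gas phase, and a solvent model enters by single-point energies on them. For this step the calculation gives a barrier of 12.3 kcal/mol in the gas phase and of 13.3 kcal/mol in a conductor-like polarizable continuum model of toluene; that makes a shift of +1.0 kcal/mol. Among the steps counted for the class, 492 in all, the barrier shifts by a median of +1.3 kcal/mol, in eight of ten steps by +0.7 kcal/mol to +1.9 kcal/mol; this step belongs to those counted and lies within that span. As for a further step of this class, the estimate of the barrier in the conductor-like model of toluene is the value in the gas phase plus 1.3 kcal/mol; that estimate has a margin of 0.6 kcal/mol, the farthest that the span runs from its median; the margin tells how well the one medium's barrier can stand in for the other's, nothing on the continuum model's accuracy. With this step's own numbers the rule reads 12.3 kcal/mol plus 1.3 kcal/mol, or 13.6 kcal/mol, while the conductor-like model of toluene gives 13.3 kcal/mol; the gap, 0.3 kcal/mol, lies inside the margin; without the 1.3 kcal/mol of the rule the gap is 1.0 kcal/mol. The def2-SVP basis is too small for the bonds of oxidised sulfur. With the geometries unchanged, a better level, ωB97M-V/def2-TZVP, gives this step a gas-phase barrier of 24.6 kcal/mol.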